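Which of the two ring bonds of the lactam breaks ahead of the other in the step `C[C:2]1(C)[CH2:7][C:6](=O)[N:9]1c1ccncc1>>C[C:2](C)=[CH2:7].O=[C:6]=[N:9]c1ccncc1`? The step drawn here, read from left to right, is a [2+2] cycloreversion of a beta-lactam to an alkene and an isocyanate. The reactant `C[C:2]1(C)[CH2:7][C:6](=O)[N:9]1c1ccncc1` is built on a four-membered ring. Within that ring, C2 carries two methyl groups, C7 is a methylene carbon, C6 is the carbonyl carbon and N9 bears a pyridine ring. Two bonds break, C7-C6 and C2-N9, and they stand opposite each other in the ring. Each product takes one adjacent pair of ring atoms: `[CH2:7]=[C:2](C)C` receives C2 with both methyl groups and C7, while `O=[C:6]=[N:9]c1ccncc1` receives C6 with its oxygen and N9 with the pyridine ring. C7-C2 rises to a double bond in the alkene, and N9-C6 rises to a double bond in the isocyanate.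

Do C7-C6 and C2-N9 open in a single event, or does the path pass through an intermediate? The path runs in one stage. The starting ring has C7-C6 at 1.53 Å at the reactant end of the path and C2-N9 at 1.50 Å. The saddle point shows 1.83 Å for C7-C6 and 2.43 Å for C2-N9 at the transition state. By bond order is meant the Wiberg bond order in the IAO basis, by charge the IAO charge, at B3LYP-D3(BJ)/def2-SVP. How far has each breaking bond come at this saddle point? The bond order of C7-C6 at the transition state, 0.53, is larger than that of C2-N9, 0.08. In terms of progress, C7-C6 stands at 44% of its change in bond order at the transition state, and C2-N9 stands at 91% of its change in bond order. As for the sequence asked about at the outset, along the path C7-C6 lags behind C2-N9. The balance between the bond changes appears as a synchronicity of 0.65 at the transition state. What of the two bonds that end up double? The same structure holds a C7-C2 bond order of 1.35 at the transition state and an N9-C6 bond order of 1.49. Where between reactant and products does it lie? This is a late transition state, and on average the two breaking bonds stand at 67% of their change in bond order at the transition state.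

Which atoms take up charge as C2-N9 opens? The path starts with N9 with a charge of -0.17 e at the reactant end of the path and C2 with a charge of 0.16 e. The saddle point has N9 with a charge of -0.45 e at the transition state and C2 with a charge of 0.25 e.

How high is the climb to this structure, and where does the step end? What follows is free energy (harmonic, 1 M) at ωB97X-D/def2-SVP on geometries from B3LYP-D3(BJ)/def2-SVP in the gas phase, with each barrier counted from the reactant at its lowest located minimum, wherever nothing else is named. The calculation gives a barrier of 50.9 kcal/mol in free energy (harmonic, 1 M) above the reactant at its lowest located minimum at ωB97X-D/def2-SVP//B3LYP-D3(BJ)/def2-SVP in the gas phase. Does the surrounding medium alter the climb? Going from the gas phase to the SMD (solvation model based on density) continuum model of acetonitrile at B3LYP-D3(BJ)/def2-SVP, in electronic energy, lowers the barrier, counted from the reactant at its lowest located minimum, by 2.9 kcal/mol. The step closes with a reaction energy that comes to 12.8 kcal/mol in free energy (harmonic, 1 M) between the separate, relaxed molecules of the two sides at ωB97X-D/def2-SVP//B3LYP-D3(BJ)/def2-SVP in the gas phase. On the same geometries the more reliable ωB97M-V/def2-TZVP puts this step's barrier 6.0 kcal/mol lower than ωB97X-D/def2-SVP does. ωB97M-V/def2-TZVP also gives this step a reaction energy of +6.4 kcal/mol in free energy.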